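A: We start at the reactant end of the path, with the ring whole; the change as drawn is `C[C:9]1(C#N)[N:1]=[N:2][CH2:6][CH2:5]1>>C[C:9](C#N)=[N+:1]=[N-:2].[CH2:6]=[CH2:5]`.

B: Walk me through the left side. What is bonded to what?

A: The ring has five atoms: C9, N1, N2, C6 and C5. N1 and N2 share a double bond, C6 and C5 are methylene carbons, and C9 carries a methyl group and a cyano group besides its two ring bonds.

B: And the right side?

A: Two molecules. One keeps C9 with its methyl and cyano groups and has N1 and N2 as a chain ending at N2, with a formal plus on N1 and a formal minus on N2. The other is ethene, built from C5 and C6.

B: Then which bonds have to go?

A: Two bonds break, C6-N2 and C9-C5. No new bond forms between separate atoms. C5-C6 rises to a double bond, and C9-N1 rises to a double bond.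

B: We will follow C6-N2 and C9-C5 along the path. Which conventions hold for the numbers?

A: Unless something else is named, an energy here is an electronic energy at B3LYP-D3(BJ)/def2-SVP in the gas phase, and a barrier is counted from the minimum at the reactant end of the path. By bond order is meant the Wiberg bond order in the IAO basis.

B: Now look at C6-N2 and C9-C5 at the opening of the stretch.

A: At 1% of the stretch of the path in which the bonds change the electronic energy at B3LYP-D3(BJ)/def2-SVP in the gas phase is 5.6 kcal/mol above the minimum at the reactant end of the path, with C6-N2 at 1.62 Å (bond order 0.92), C9-C5 at 1.63 Å (0.93).

B: Do C6-N2 and C9-C5 change together or one after the other?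

A: C6-N2 is half changed at 48% of the stretch of the path in which the bonds change, and C9-C5 is half changed at 49% of that stretch.

B: Where do C6-N2 and C9-C5 stand in the middle of that stretch?

A: At 50% of the stretch of the path in which the bonds change the electronic energy at B3LYP-D3(BJ)/def2-SVP in the gas phase is 42.4 kcal/mol above the minimum at the reactant end of the path, with C6-N2 at 2.11 Å (bond order 0.47), C9-C5 at 2.13 Å (0.48). The point at 50% of that stretch is not the path's end: its energy stands 14.3 kcal/mol above the minimum at the product end of the path. The calculation gives a reaction energy of 28.1 kcal/mol in electronic energy between the minima at the two ends of the path at B3LYP-D3(BJ)/def2-SVP in the gas phase.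

B: Where does the transition state lie?

A: The transition state comes at 60% of the stretch of the path in which the bonds change, and judged by how far the bond changes have come, the transition state is late.

B: How do C6-N2 and C9-C5 compare at that point?

A: At the transition state, C6-N2 and C9-C5 are about equally far along.

B: How many stages does the path have?

A: The path runs in one stage.

B: How high is the transition state?

A: In the calculation the climb comes out as a 43.9 kcal/mol barrier in electronic energy above the minimum at the reactant end of the path at B3LYP-D3(BJ)/def2-SVP in the gas phase. Beside it stands a 54.4 kcal/mol barrier in electronic energy above the minimum at the reactant end of the path at ωB97M-V/def2-TZVP//B3LYP-D3(BJ)/def2-SVP in the gas phase.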